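Bonds to make and bonds to break, straight from `COC(=O)[c:5]1[n:2][n:6][cH:9][n:1][n:3]1.CS[C:10]#[CH:4]>>COC(=O)[C@:5]12[N:2]=[N:6][C@H:9]([N:1]=[N:3]1)[C:10](SC)=[CH:4]2`: C5-C4 and C9-C10 are the new ones, and nothing is drawn as broken. The step drawn here, read from left to right, is a Diels-Alder reaction of an azine with an alkyne.

The azine is a six-membered ring of four nitrogens and two carbons. Its two carbons are linked through N2 and N6 on one side and through N3 and N1 on the other; C5 bears the methyl ester group and C9 bears a hydrogen. The alkyne is a terminal one: C10 bears a methylthio group through sulfur, and C4 bears a hydrogen. C5 pairs with the hydrogen-bearing C4, and C9 with the sulfur-bearing C10. The product is a bicycle with C5 and C9 as bridgeheads, joined by three two-atom bridges: N2 and N6, N3 and N1, C4 and C10. C5-N2, C5-N3, C9-N1 and C9-N6 each drop to a single bond. N2-N6 and N3-N1 each rise to a double bond. C4-C10 is a triple bond in the alkyne and a double bond in the product. C5 has the ester carbon, N2, N3 and C4 as its neighbours; C9 has N1, N6, C10 and its hydrogen.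

Both levels are run on one set of geometries, from B3LYP-D3(BJ)/def2-SVP; each reaction energy is taken between the separate, relaxed molecules of the two sides; electronic energies in the gas phase are used throughout. This step's reaction energy reads -43.3 kcal/mol at M06-2X/def2-TZVP and -46.2 kcal/mol at ωB97M-V/def2-TZVP, a shift of -2.9 kcal/mol. For this class (182 counted steps), the median shift is -3.1 kcal/mol, with eight of ten between -4.0 kcal/mol and -2.2 kcal/mol; this step is among those counted and lies inside that span. With a further step of this class in hand, the estimate of the reaction energy at ωB97M-V/def2-TZVP is the value at M06-2X/def2-TZVP less 3.1 kcal/mol, give or take 0.9 kcal/mol, as far as that span reaches from the median; the margin is on the shift between the two levels alone, not on how accurate either level is. For this step the rule yields -43.3 kcal/mol less 3.1 kcal/mol, that is -46.4 kcal/mol; the value computed at ωB97M-V/def2-TZVP is -46.2 kcal/mol; the two values lie 0.2 kcal/mol apart, inside the margin; without the median shift the two values lie 2.9 kcal/mol apart.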